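Two bonds have to break in `C[C:8]1=[C:2](C(=O)C(F)(F)F)[C@@H:4]2CC[C@H:3]1[C:5]2=[O:6]>>C[C:8]1=[CH:3]CC[CH:4]=[C:2]1C(=O)C(F)(F)F.[C-:5]#[O+:6]`, C4-C5 and C3-C5, and none has to form: C5 leaves the ring with O6 as carbon monoxide, in which C5-O6 rises to a triple bond. The reactant is a cyclic ketone. It holds a six-membered carbon ring with one carbon-carbon double bond, and a carbonyl carbon outside that ring is joined to two of its atoms. That carbonyl carbon is C5, which bears O6 and has C3 and C4 as its other two neighbours. C3 and C4 each bear one hydrogen. Apart from C5, C3 is bonded to C8 and to a methylene group, and C4 is bonded to C2 and to a second methylene group; the two methylene groups are bonded to each other. The ring double bond joins C8 and C2, and neither of these atoms bears a hydrogen. C8 carries a methyl group. C2 carries a second ketone carbonyl, which bears a trifluoromethyl group. In the ring that remains, C2-C8 drops to a single bond, while C4-C2 and C8-C3 each rise to a double bond. The product is a diene whose ends are C3 and C4, each now bearing one hydrogen and a methylene neighbour.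

For this reaction's class there is a card (the numbers of one class's reactions, counted together), made from 53 reactions that we computed ourselves; as drawn, each is a cheletropic loss of carbon monoxide from a cyclic ketone to a diene; all of them start from a norborn-2-en-7-one with hydrogen or a methoxy, methoxycarbonyl, methyl, phenyl or trifluoromethyl group on a double-bond carbon of the ring; their size: 14 to 20 non-hydrogen atoms in all. The card's reactions differ from one another in the group on the other double-bond carbon. Energies are electronic energies at ωB97M-V/def2-TZVP//B3LYP-D3(BJ)/def2-SVP in the gas phase; a barrier counts from the minimum at the reactant end of the path. 37.9 kcal/mol is the card's median barrier, and 36.0 kcal/mol to 39.9 kcal/mol holds eight of ten of its barriers. How far the median of the others carries as an estimate, the members show: left out in turn and given it, they are missed by 1.2 kcal/mol on the mean; for 81% of them it lies within two kcal/mol. For this reaction, left out of the count, the card says 37.9 kcal/mol. This reaction's barrier from the calculation itself is 38.3 kcal/mol. That lies inside the span of the card's middle eight tenths. The estimate missed by 0.4 kcal/mol, too low; that is smaller than the card's mean error of 1.2 kcal/mol. The card tells the two breaking bonds by their length: in each of its reactions the shorter one and the longer one; at the saddle point, the shorter breaking bond (C4-C5 here): between 2.03 Å and 2.10 Å in eight of ten of the card's reactions, 2.07 Å by the card's estimate, 1.96 Å in the calculation; the longer breaking bond (C3-C5 here): between 2.11 Å and 2.23 Å in eight of ten of the card's reactions, 2.14 Å by the card's estimate, 2.35 Å in the calculation.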